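Notes for later, reading the labels in `[C@@H]1(N(C[C@@H](N(C1)c1ccc(C#N)c(c1)C(F)(F)F)C)C(N(C[CH:3]=[CH2:5])c1c[n+]([O-])cc[c:6]1)=O)C>>C1[CH:3][CH2:5][c:6]2c(N1C(=O)N1[C@H](C)CN(c3ccc(C#N)c(C(F)(F)F)c3)[C@H](C1)C)c[n+]([O-])cc2`. C6 is the radical carbon, sitting in the ring whose nitrogen carries the formal plus charge and an oxygen with the formal minus charge. Next to C6 stands the ring carbon that bears the urea nitrogen. That same nitrogen carries the allyl group: a methylene, then C3, then the terminal methylene C5, with C3 and C5 joined by a double bond. The urea carbonyl links to the dimethyl-substituted piperazine, whose other nitrogen bears an aryl ring with cyano and trifluoromethyl groups.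

Comparing the two sides: C5-C6 is the new bond, and C5-C3 becomes single. In the product as drawn, the radical carbon is C3.

The drawing shows an attack of an aryl radical on an allyl group that closes a six-membered ring.

How close are C5 and C6 at the saddle point, and how far has the C5-C3 distance moved from its value in the reactant? The reactant has C5-C3 of length 1.32 Å at the start of the path. The saddle point shows C5-C6 at 2.37 Å at the saddle point and C5-C3 measuring 1.34 Å in the transition state. The product has C5-C6 measuring 1.50 Å at the end of the path and C5-C3 measuring 1.49 Å in the path's last minimum.

Now the energies, and a note on how to read them: gas-phase free energy (low modes after Grimme, 1 atm and 298 K) is meant, measured from the starting minimum. OrbMol v2 (a neural network potential) gave energies and structures.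

How high is the climb? The computation finds a barrier of 3.9 kcal/mol. And where does the step land? This radical carbon swap comes with a reaction energy of -40.9 kcal/mol between the two end minima. The barrier is that of one initial conformer. The potential was fitted to ωB97M-V with def2-TZVPD.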